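The forecaster could see the structures and the bonds that change, and it could see no number of the calculation. We put the same drawing on the board: `O1[C@H](CCC)OCc2c(c(/C=C/C(C)=O)nc(C)[c:2]2[O-:3])C1.c1cc(ccc1F)[CH2:1][Br:8]>>c1c(F)ccc(c1)[CH2:1][O:3][c:2]1c2c(CO[C@@H](OC2)CCC)c(nc1C)/C=C/C(=O)C.[Br-:8]`. The drawing shows an SN2 attack on an alkyl halide by an aryloxide.

Let us read the left side slowly. The substrate is an anion. O3 bears the formal negative charge and sits on C2 of a pyridine ring. A methyl group stands on one ring neighbour of C2. The other neighbour belongs to a fused ring of seven atoms with two oxygens in it. Further round the pyridine ring hangs a side chain with a carbon-carbon double bond and a ketone. In the fluorobenzyl bromide, C1 is a methylene carbon that carries Br8 and a para-fluorophenyl ring. Between the two sides of the drawing, O3-C1 forms and C1-Br8 breaks, and bromide appears as an anion.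

The forecaster reasoned that the charge on O3 would spread into the electron-poor pyridine ring and on into the enone side chain. It expected O3 to be a weaker nucleophile than a simple phenoxide. The forecaster thought the benzylic position should help, and it expected bromide to be a good leaving group. The forecaster concluded that the barrier should come from a balance of the delocalized nucleophile against the activated electrophile. The forecaster reasoned that a clearly exothermic step should have a somewhat early transition state. It pictured C1 loosely held between O3 and Br8 at that point. It guessed a barrier, and a length for O3-C1 and for C1-Br8 at the saddle point.

Now we bring in the numbers. The origin of the coordinates and energies is a neural network potential, OrbMol v2. Counting starts at the two partners' complex, in gas-phase free energy (298 K, 1 atm, low modes after Grimme), except where stated.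

How high does the step stand? The calculation yields a barrier that comes to 17.7 kcal/mol. The blind guess of 11.0 kcal/mol for the barrier came out 6.7 kcal/mol too low. The path was traced from a single starting conformer.

We look next at the bonds themselves. GFN2-xTB supplied both the charges and the Wiberg bond orders. At the transition state we read an O3-C1 bond order of 0.31 at the saddle beside a C1-Br8 bond order of 0.44. The ring side of O3 comes in as well, with a C2-O3 bond order of 1.31. Between the partners, the substrate has given up charge at the transition state, and the fluorobenzyl bromide has taken up charge at the saddle point.

Now the bond that breaks. In the reactant the calculation finds C1-Br8 of length 1.98 Å at the path's start, and the saddle point shows C1-Br8 at 2.53 Å at the saddle. The guess of 2.32 Å for C1-Br8 proved 0.21 Å too short.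

We turn to the bond that forms. The product has O3-C1 at 1.46 Å at the end of the path, and the saddle point shows O3-C1 of length 2.03 Å at the saddle point. The guess of 2.03 Å for O3-C1 turned out right to the printed digit. The potential stands in for ωB97M-V in def2-TZVPD.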